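I start with the two molecules as drawn. The azide is `N#CC[N:7]=[N+:1]=[N-:9]`. N7 carries a methylene group that bears a cyano group. N1 sits in the middle with the formal positive charge, and N9 is the terminal nitrogen with the formal negative charge. The alkene is `C[C:6](CO)=[CH2:3]`. C6 carries a methyl group and a hydroxymethyl group. C3 is a plain methylene end.

Now the product, `C[C@:6]1(CO)[N:7](CC#N)[N:1]=[N:9][CH2:3]1`. I see a ring. N7-C6 forms and N9-C3 forms. C6-C3 drops to a single bond. N7-N1 drops to a single bond as well. The reacting atoms make a ring of five atoms at the transition state.

So there is one saddle point. How high is it? And does that question have one answer? Which kind of energy do I mean, and from where do I count?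

I fix a convention: unless something else is named, an energy here is an electronic energy at ωB97M-V/def2-TZVP on geometries from B3LYP-D3(BJ)/def2-SVP in the gas phase, and a barrier is counted from the separated molecules. With that fixed, the calculation gives a barrier of 17.1 kcal/mol in electronic energy above the separated molecules at ωB97M-V/def2-TZVP//B3LYP-D3(BJ)/def2-SVP in the gas phase.

Next I change the kind of energy, one step at a time. Zero-point energy is the vibrational energy that a molecule keeps even in its lowest vibrational state. As for its effect, going from electronic energy to electronic energy with zero-point energy at B3LYP-D3(BJ)/def2-SVP in the gas phase moves the barrier, counted from the separated molecules, by 0.9 kcal/mol, which counts as about the same. Enthalpy comes next, and going from electronic energy to enthalpy at B3LYP-D3(BJ)/def2-SVP in the gas phase moves the barrier, counted from the separated molecules, by 0.4 kcal/mol, which counts as about the same.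

Then free energy. Here going from electronic energy to free energy (harmonic, 1 atm) at B3LYP-D3(BJ)/def2-SVP in the gas phase raises the barrier, counted from the separated molecules, by 14.0 kcal/mol. What does the treatment of the low modes do? With that treatment, going from electronic energy to free energy (low modes after Grimme, 1 atm) at B3LYP-D3(BJ)/def2-SVP in the gas phase raises the barrier, counted from the separated molecules, by 14.4 kcal/mol. Now I keep the harmonic treatment and change the standard state. The computed value is a barrier of 29.2 kcal/mol in free energy (harmonic, 1 M) above the separated molecules at ωB97M-V/def2-TZVP//B3LYP-D3(BJ)/def2-SVP in the gas phase.

Now I turn to the starting point of the count. What do I get if I count from another one? I go back to the bare electronic energy and find a barrier of 23.4 kcal/mol in electronic energy above the complex of the two partners at ωB97M-V/def2-TZVP//B3LYP-D3(BJ)/def2-SVP in the gas phase. The same zero in free energy has a barrier of 25.7 kcal/mol in free energy (harmonic, 1 M) above the complex of the two partners at ωB97M-V/def2-TZVP//B3LYP-D3(BJ)/def2-SVP in the gas phase.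

How far apart do the two zeros lie on the level of the geometries themselves? There, counted from the complex of the two partners the barrier in electronic energy at B3LYP-D3(BJ)/def2-SVP in the gas phase is 8.7 kcal/mol higher than counted from the separated molecules. One caution: in a basis of this size each partner borrows the other's basis functions once the two are close, which lowers the complex and the transition state by a few kcal/mol against the separated molecules (basis-set superposition).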